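`C[C:2]1=[CH:6][CH2:9][S:5](=O)(=O)[CH2:1][CH:8]=[C:7]1C#N>>C/[C:2]([CH:6]=[CH2:9])=[C:7](\C#N)[CH:8]=[CH2:1].O=[S:5]=O`

`C[C:2]1=[CH:6][CH2:9][S:5](=O)(=O)[CH2:1][CH:8]=[C:7]1C1OCCO1>>C/[C:2]([CH:6]=[CH2:9])=[C:7](\C1OCCO1)[CH:8]=[CH2:1].O=[S:5]=O`

The pair shown is made of two reactions of a single class: from left to right as drawn, a cheletropic loss of sulfur dioxide from a 2,7-dihydrothiepine 1,1-dioxide to a hexa-1,3,5-triene whose middle double bond is cis along the chain each time.

Both reactions share one skeleton: a seven-membered ring of six carbons and one sulfur, with two oxygens on the sulfur and a methyl group on a ring carbon. That single ring molecule is the whole left-hand side of the cyano member and of the 1,3-dioxolan-2-yl member. The right-hand side of each holds two molecules: an open-chain triene and sulfur dioxide.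

The same bonds change in both members. C9-S5 and C1-S5 break, and S5 stands on the right-hand side with its two oxygens as sulfur dioxide. C9-C6, C2-C7 and C8-C1 each rise to a double bond. C6-C2 and C7-C8 each drop to a single bond. C9 and C1 are the two methylene ends of the open chain.

The one group that is changed sits on C7: the cyano group in the cyano member, the 1,3-dioxolan-2-yl group in the 1,3-dioxolan-2-yl member. The second of these is a five-membered ring with two oxygens, attached through the carbon between them. On both sides the group stands directly on C7, an atom whose bonds change. On the right-hand side C7 is one end of the middle double bond, and the methyl-bearing C2 is the other. The broken bonds are further off: C8 stands between C7 and C1, and C2 and C6 stand between C7 and C9.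

Right-hand side less left-hand side, taken between the separate, relaxed molecules of the two sides: that is either member's reaction energy; neither kind of energy has structures of its own: structures and harmonic frequencies are those of B3LYP-D3(BJ)/def2-SVP; reaction energies are ranked with their signs, the more negative being the lower, and not ranked at 1.0 kcal/mol or less apart; the reaction energies compared come from the single level B3LYP-D3(BJ)/def2-SVP, for the gas phase; free energy is meant at 298.15 K, with each molecule as an ideal gas at 1 atm; two product molecules have more free motion than the one reactant had, and only the free energy counts that gain of entropy.

For the reaction energy in electronic energy the calculation returns 10.4 kcal/mol for the cyano member and 20.0 kcal/mol for the 1,3-dioxolan-2-yl member, so that the cyano member lies 9.6 kcal/mol lower.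

In free energy the cyano member shows a reaction energy of -7.1 kcal/mol, the 1,3-dioxolan-2-yl member one of 1.9 kcal/mol: a difference of 9.0 kcal/mol, and the cyano member lies lower.

The 1,3-dioxolan-2-yl member's reaction energy less the cyano member's equals the energy of an exchange on paper, in which the 1,3-dioxolan-2-yl member's reaction runs forwards and the cyano member's backwards.

As the kind of energy changes, the cyano member's reaction energy shifts by -17.5 kcal/mol, the 1,3-dioxolan-2-yl member's by -18.1 kcal/mol; the difference was +9.6 kcal/mol and becomes +9.0 kcal/mol: a change of 0.6 kcal/mol.

For this class the count runs over 128 pairs, which draw on 92 reactions: a reaction energy shifts by 17.9 kcal/mol in the median, a difference by 0.3 kcal/mol (sizes only); eight in ten differences change by 0.7 kcal/mol at most; a lower member is named in electronic energy in 82 pairs; in free energy that member stays lower in 75, gives way in none, and the call is too close in 7; this pair is part of that count.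

For one more pair from the class, take the difference as it stands in electronic energy and use that value in free energy: eight pairs out of ten stay within 0.7 kcal/mol; the lower member stays the lower in 75 of 82 pairs that can be ranked; single reaction energies are shifted at least twice as much, 17.9 kcal/mol against 0.3 kcal/mol in the median; whether the harmonic treatment is right in itself, these counts do not say.

For this pair the rule is off by 0.6 kcal/mol, a miss within the 0.7 kcal/mol that covers eight pairs in ten; and the cyano member keeps the lower reaction energy from electronic energy to free energy.

How often such an estimate holds was counted on some computed cases of the class; for further cases it may hold less often.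

B3LYP-D3(BJ)/def2-SVP puts the electronic reaction energies too low: on the same geometries ωB97M-V/def2-TZVP gives +18.4 kcal/mol for the cyano member and +27.0 kcal/mol for the 1,3-dioxolan-2-yl member.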